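`COC(=O)[C:3]1=[CH:6][C@@H:7]2[O:11][C:2](=O)[C@H:1]1[C:8](C(C)=O)=[CH:9]2`

A: On C3 sits the ester group, on C8 the acetyl group, and C1 is bonded to both of these carbons. C1 also bears C2, the lactone carbonyl carbon, while C7 bears the lactone oxygen O11. Here is the step as drawn: `COC(=O)[C:3]1=[CH:6][C@@H:7]2[O:11][C:2](=O)[C@H:1]1[C:8](C(C)=O)=[CH:9]2>>COC(=O)[c:3]1[cH:6][cH:7][cH:9][c:8](C(C)=O)[cH:1]1.O=[C:2]=[O:11]`.

B: How are the rings joined?

A: C1, C3, C6, C7, C9 and C8 form the carbon ring, with C3-C6 and C8-C9 drawn double, and C2 and O11 bridge C1 and C7. C1-C2 and C7-O11 break, and C2 leaves with O11 as carbon dioxide. The carbon ring ends up as a benzene ring. The step drawn here, read from left to right, is a retro-Diels-Alder loss of carbon dioxide from the bicyclic adduct of a 2-pyrone and an alkyne.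

B: What would one expect from the structures alone?

A: The forecaster reasoned that the gain of a benzene ring and carbon dioxide would release a very large amount of energy, so the transition state should lie early. It thought the gain of the benzene ring should lower the barrier, and it expected the ester and acetyl groups to ease the loss further.

B: And the two breaking bonds?

A: The forecaster judged C7-O11 the weaker bond, and it expected C7-O11 to lengthen first with C1-C2 lagging. It reasoned that both changes would belong to one concerted event with one transition state and no intermediate.

B: Now the path. On what terms do we read it?

A: Barriers are counted from the minimum at the reactant end of the path; unless something else is named they are given in electronic energy, in the gas phase, at B3LYP-D3(BJ)/def2-SVP. Further, the charges are IAO charges and the bond orders are of Wiberg's kind, in the IAO basis.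

B: What are the lengths of C1-C2 and C7-O11 at the outset?

A: 2% into the stretch of the path in which the bonds change, the electronic energy at B3LYP-D3(BJ)/def2-SVP in the gas phase stands at 4.5 kcal/mol above the minimum at the reactant end of the path; C1-C2 is 1.56 Å long (bond order 0.88), C7-O11 is 1.58 Å long (0.82).

B: Where does the transition state lie?

A: The transition state comes at 35% of the stretch of the path in which the bonds change. The blind forecast that the transition state would be early holds: judged by how far the bond changes have come at the transition state, 39% on average (under 40% early, over 60% late), the transition state is early; the per cent of the stretch says where it lies on the way, which is another measure.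

B: How high is it?

A: The computed climb comes to a 20.1 kcal/mol barrier in electronic energy above the minimum at the reactant end of the path at ωB97M-V/def2-TZVP//B3LYP-D3(BJ)/def2-SVP in the gas phase. Beside it stands a 14.9 kcal/mol barrier in electronic energy above the minimum at the reactant end of the path at B3LYP-D3(BJ)/def2-SVP in the gas phase. The blind forecast of 24.0 kcal/mol for the barrier in electronic energy above the minimum at the reactant end of the path at B3LYP-D3(BJ)/def2-SVP in the gas phase came out 9.1 kcal/mol too high.

B: Do C1-C2 and C7-O11 change in step?

A: The blind forecast that C7-O11 would change before C1-C2 along the path holds: along the path C1-C2 lags behind C7-O11. C7-O11 is half changed at 36% of the stretch of the path in which the bonds change, and C1-C2 is half changed at 51% of that stretch. C7-O11 is further along than C1-C2 at the transition state.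

B: How many stages does the path have?

A: The blind forecast that the path would run in one stage holds: the path has a single stage.

B: And C1-C2 and C7-O11 past the transition state?

A: 78% into the stretch of the path in which the bonds change, the electronic energy at B3LYP-D3(BJ)/def2-SVP in the gas phase stands at 8.8 kcal/mol below the minimum at the reactant end of the path; C1-C2 is 2.15 Å long (bond order 0.18), C7-O11 is 2.23 Å long (0.06). At 78% of that stretch the path is not yet at its end: the energy there lies 45.5 kcal/mol above the minimum at the product end of the path. The calculation gives a reaction energy of -54.3 kcal/mol in electronic energy between the minima at the two ends of the path at B3LYP-D3(BJ)/def2-SVP in the gas phase.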